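Bonds to make and break in `C[C:5]1(C)[S:3][CH:2]=[CH:1][CH:9]=[C:7]1C#N>>C[C:5](C)=[C:7](C#N)/[CH:9]=[CH:1]\[CH:2]=[S:3]`: S3-C5 is the one that breaks, and every other change sits between atoms already joined.

As drawn, from left to right, this step is a six-electron ring opening of a 2H-thiopyran, in which the bond from sulfur to the saturated ring carbon breaks, to an open-chain thiocarbonyl compound with a cis middle double bond.

Note to self, the reactant first: a six-membered ring of one sulfur and five carbons. S3 is joined to C5 on one side and to C2 on the other. C2 and C1 share a double bond, C1 and C9 a single one, C9 and C7 a double one, and a single bond links C7 back to C5. C5 carries two methyl groups, C7 a cyano group, and C2, C1 and C9 one hydrogen each. The product is an open chain with three double bonds, an isomer of the ring, with S3 at one end and C5 with its two methyl groups at the other. With S3-C5 gone, S3 has C2 as its single neighbour, and C5 is bonded to C7 and the two methyl carbons. S3-C2 rises to a double bond, and so do C5-C7 and C9-C1. C7-C9 drops to a single bond, and C1-C2 drops to a single bond as well. As drawn, C7 and C2 lie cis across C9-C1. Both molecules are neutral, with no formal charges.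

The energies are electronic, in the gas phase; by reaction energy is meant the difference between the reactant and the product, each at its lowest located minimum; both levels are run on one set of geometries, from B3LYP-D3(BJ)/def2-SVP. This step's reaction energy reads 15.0 kcal/mol at B3LYP/def2-SVP and 18.1 kcal/mol at B3LYP-D3(BJ)/def2-SVP: the reaction energy shifts by +3.1 kcal/mol. Within the class, over 290 counted steps, the median shift is +2.7 kcal/mol and eight of ten fall between +1.4 kcal/mol and +4.0 kcal/mol; this step is among those counted and lies inside that span. For a further step in this class, the reaction energy at B3LYP-D3(BJ)/def2-SVP is estimated as the one at B3LYP/def2-SVP plus 2.7 kcal/mol, give or take 1.3 kcal/mol, as far as that span reaches from the median; that margin is on the change of level alone. On this step: 15.0 kcal/mol plus 2.7 kcal/mol gives 17.7 kcal/mol; the calculation at B3LYP-D3(BJ)/def2-SVP has 18.1 kcal/mol, 0.4 kcal/mol away, inside the margin.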